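Let us put `N[C@@H:9]([CH2:7]O)[CH2:8][CH:6]=O>>N[CH:9]=[CH2:8].O=[CH:6][CH2:7]O` on the board and start where the forecaster started. On seeing the structures, the forecaster pictured four carbons, C6, C8, C9 and C7, closing up into one small cycle in which everything happens at once. The drawing itself tells us what has to happen. C6 is the aldehyde carbon, C8 the methylene next to it, C9 the carbon that carries the amino group, and C7 the hydroxymethyl carbon on C9. C7-C6 forms. C9-C7 breaks and C8-C6 breaks. What remains are two molecules, `C=CN` and `O=CCO`, out of the one chain `N[C@@H](CO)CC=O`.

How did the forecast go from there? The forecaster reasoned that a thermal exchange of bonds among four centres has no orbital arrangement that would let all bonds change smoothly, so the barrier should be very high. It thought that the substituents would soften this somewhat. The amino lone pair was expected to feed into C9 while the bond to C7 stretches, and C7 was expected to leave with some carbanion character toward C6. The forecaster argued that the aldehyde group could take up electron density as C6 comes away from C8, so that C6 would travel like a stabilised acyl fragment between its two neighbours. In the forecaster's view these polar effects would bring the barrier down only in part. On the look of the saddle point, the forecaster assumed that the two breaking bonds and the forming bond would change nearly in synchrony, and it expected a central transition state. Both breaking bonds should then be stretched markedly, and the forecaster guessed that the bond from C8 to C6 would be the longer of the two, since it judged the acyl piece to be the more stabilised leaving fragment.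

Now we turn to the optimised structures, and we begin with geometry. The reacting atoms form a ring of four atoms at the saddle point, as the drawing requires. We take the bond at the amine carbon to start with. The chain begins with C9-C7 at 1.54 Å at the reactant end of the path, and the saddle point has C9-C7 at 2.39 Å at the transition state. On this distance, the forecast of 2.10 Å for C9-C7 came out 0.29 Å too short. Next we look at the bond that ties the aldehyde carbon to the methylene. It starts as C8-C6 at 1.51 Å at the reactant end of the path, and the saddle point shows C8-C6 at 1.58 Å at the transition state. The forecast of 2.20 Å for C8-C6 came out 0.62 Å too long. The new bond completes the geometry: we find C7-C6 at 1.96 Å, on its way to C7-C6 at 1.52 Å at the product end of the path.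

Lengths alone do not tell us how far each bond has come, so we ask the bond orders. A word on terms: by bond order is meant the Wiberg bond order in the IAO basis, by charge the IAO charge, at B3LYP-D3(BJ)/def2-SVP. For the three bonds in turn, C9-C7 stands at 78% of its change in bond order at the transition state, C7-C6 stands at 53% of its change in bond order, and C8-C6 stands at 17% of its change in bond order. As for the sequence, along the path C9-C7 changes before C8-C6, and along the path C7-C6 changes before C8-C6. The calculation also assigns a synchronicity of 0.67 at the transition state, and the path runs in one stage. By these numbers, the bonds change less synchronously than the forecaster assumed. Averaging over the bonds, the three forming and breaking bonds have made 50% of their change in bond order on average at the transition state. Where the saddle point lies on the path is then settled: the blind forecast that the transition state would be central holds: this is a central transition state.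

That leaves the height of the climb. One convention before any energy goes on the board: what follows is electronic energy at ωB97M-V/def2-TZVP on geometries from B3LYP-D3(BJ)/def2-SVP in the gas phase wherever nothing else is named, with each barrier counted from the minimum at the reactant end of the path. Between the two ends we have a 19.4 kcal/mol reaction energy in electronic energy between the minima at the two ends of the path at ωB97M-V/def2-TZVP//B3LYP-D3(BJ)/def2-SVP in the gas phase. For the saddle point itself we write down a barrier in electronic energy above the minimum at the reactant end of the path at ωB97M-V/def2-TZVP//B3LYP-D3(BJ)/def2-SVP in the gas phase that comes to 74.2 kcal/mol. Against that number, the blind forecast of 68.0 kcal/mol for the barrier in electronic energy above the minimum at the reactant end of the path at ωB97M-V/def2-TZVP//B3LYP-D3(BJ)/def2-SVP in the gas phase came out 6.2 kcal/mol too low.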